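One bond has to be made and one broken in `C[S@@+:1]([CH2:3][CH:5]=[CH2:2])[CH-:9][N+:6](=O)[O-]>>C[S:1][C@H:9]([CH2:2][CH:5]=[CH2:3])[N+:6](=O)[O-]`. C2-C9 forms. C3-S1 breaks. The step drawn here, read from left to right, is a [2,3]-sigmatropic rearrangement of an allylic sulfonium or ammonium ylide.

The reactant is neutral overall and carries its formal charges on neighbouring atoms. S1 bears a formal positive charge and three carbon substituents: a methyl group, the methylene carbon C3 of the allyl chain, and C9. Its configuration is defined in the drawing. C9 bears a formal negative charge, one hydrogen and the nitro group, attached through N6; that group has its own formal charges, positive on N6 and negative on one oxygen. The allyl chain runs from C3 through the methine carbon C5 to the terminal methylene carbon C2, and C2-C5 is drawn as its double bond. Read along the atoms, C9, S1, C3, C5 and C2 form an open chain, with the two carbons of the new bond at its ends. S1 stays attached to C9 and keeps its methyl group, while it gives up the allyl chain at C3. Within that chain, C2-C5 drops to a single bond and C5-C3 rises to a double bond.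

The product is neutral at S1 and at C9, and S1 is now a sulfide sulfur. C9 is a new carbon stereocentre, bearing hydrogen, S1, N6 and C2, with its configuration defined as drawn. C3 is now the terminal methylene carbon of the double bond.

Both barriers are electronic energies in the gas phase, counted from the reactant at its lowest located minimum, on geometries from B3LYP-D3(BJ)/def2-SVP. From B3LYP-D3(BJ)/def2-SVP to ωB97M-V/def2-TZVP this step's barrier goes from 3.4 kcal/mol to 9.9 kcal/mol: by +6.5 kcal/mol. In its class, 31 steps computed alike, the same change comes to +6.3 kcal/mol in the median and to between +4.0 kcal/mol and +8.8 kcal/mol in eight of ten: this step lies inside that span. For a next step of this class computed alike: add the class's median to the barrier at B3LYP-D3(BJ)/def2-SVP and allow for 2.5 kcal/mol: in eight of ten or more of these steps the sum lay that near the barrier at ωB97M-V/def2-TZVP. On this step itself 3.4 kcal/mol with the median added gives 9.7 kcal/mol, 0.2 kcal/mol from the 9.9 kcal/mol at ωB97M-V/def2-TZVP: within that allowance; with nothing added the two barriers lie 6.5 kcal/mol apart; this step is itself among the 31 steps counted.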